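The bonds to settle in `COC(OC)[C:9]1=[CH:6][CH2:2][C:4]1=O>>COC(OC)[C:9]([CH:6]=[CH2:2])=[C:4]=O` are C4-C2, C4-C9, C6-C2 and C9-C6. As drawn, from left to right, this step is an electrocyclic ring opening of a cyclobutenone to a vinylketene.

The reactant is a four-membered carbon ring made of C9, C6, C2 and C4. C4 is the carbonyl carbon of the ring, double-bonded to its oxygen and joined to C9 on one side and to C2 on the other. C9 and C6 share the one double bond of the ring. C6 bears a single hydrogen, and C2 is a ring methylene with two hydrogens. C9 bears no hydrogen; its substituent outside the ring is a dimethoxymethyl group, a carbon carrying one hydrogen and two methoxy groups. That group is the sole substituent on the ring carbons apart from the carbonyl oxygen.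

One bond is lost outright: C4-C2 breaks, and the ring opens there. No bond forms between atoms that were apart in the reactant. The other three changes are changes of order among the same four carbons. C9-C6 drops to a single bond. C6-C2 rises to a double bond. C4-C9 rises to a double bond.

The product is an open chain with two new double bonds. C4 now bears its oxygen and C9 alone, as the middle carbon of the ketene. C9 bears C4, C6 and the dimethoxymethyl group. C6 and C2 make up a vinyl group on C9, with C2 as a methylene end. The hydrogens and the two methoxy groups stay on the atoms that carried them in the ring compound.

Barriers from the reactant at its lowest located minimum, in electronic energy, in the gas phase, on geometries optimised at B3LYP-D3(BJ)/def2-SVP. From B3LYP/def2-SVP to B3LYP-D3(BJ)/def2-SVP this step's barrier goes from 26.2 kcal/mol to 25.3 kcal/mol: by -0.9 kcal/mol. The 578 steps of its class computed alike show -0.5 kcal/mol in the median for that change, eight of ten between -1.3 kcal/mol and +0.1 kcal/mol: this step lies inside that span. Between B3LYP/def2-SVP and B3LYP-D3(BJ)/def2-SVP the class's median move is small, -0.5 kcal/mol: on a next step of this class computed alike it is the allowance that counts: 0.8 kcal/mol around the barrier at B3LYP/def2-SVP with the median added, as in eight of ten or more of these steps. For this step the sum is 25.7 kcal/mol and the barrier at B3LYP-D3(BJ)/def2-SVP 25.3 kcal/mol: 0.4 kcal/mol apart, within the allowance.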